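The bonds to be made and broken are named by the atom labels of the reaction as drawn: `[CH:8]#[N+:6][CH2-:3].CC(=O)N[C:1](C)=[CH2:9]>>CC(=O)N[C@@:1]1(C)[CH2:3][N:6]=[CH:8][CH2:9]1`. The step drawn here, read from left to right, is a 1,3-dipolar cycloaddition of a nitrile ylide to an alkene. The ylide is `[CH:8]#[N+:6][CH2-:3]`, a chain of three heavy atoms. Its end carbon C8 bears one hydrogen and is joined to N6 by a triple bond. N6 carries the formal positive charge and a single bond to C3, a methylene carbon with the formal negative charge. The alkene is `CC(=O)N[C:1](C)=[CH2:9]`. Its double bond, C9-C1, has a bare methylene end at C9, with two hydrogens. C1, at the other end, bears a methyl group and the nitrogen of an acetamide unit, and that nitrogen keeps its hydrogen and its acetyl group throughout. Two bonds form, C8-C9 and C3-C1, and no bond breaks outright. Each carbon end of the ylide pairs with one end of the alkene as drawn: C3 with the substituted carbon C1, and C8 with the methylene end C9. N6 stands between those two ends and gains no new partner. C9-C1 drops to a single bond. The product is `CC(=O)N[C@@:1]1(C)[CH2:3][N:6]=[CH:8][CH2:9]1`, and its new ring has five members: C1, C3, N6, C8 and C9. C1 now bears four single bonds, to the methyl group, the amide nitrogen, C3 and C9, and it is drawn with one defined configuration. C8 still has its hydrogen and holds a double bond to N6, and both formal charges are gone. The geometries come from B3LYP-D3(BJ)/def2-SVP; the barriers, electronic energies in the gas phase, count from the separated molecules. This step's barrier is 7.0 kcal/mol at B3LYP-D3(BJ)/def2-SVP and 9.5 kcal/mol at ωB97M-V/def2-TZVP: it moves by +2.5 kcal/mol. Over 104 steps of the class, computed alike, that change has a median of +2.7 kcal/mol; its middle eight tenths run from +2.2 kcal/mol to +3.2 kcal/mol: this step lies inside that span. Add the class's median to a barrier at B3LYP-D3(BJ)/def2-SVP: in eight of ten or more of these steps the sum lay within 0.5 kcal/mol of the barrier at ωB97M-V/def2-TZVP; on a next step of the class allow for as much. For this step the sum is 9.7 kcal/mol and the barrier at ωB97M-V/def2-TZVP 9.5 kcal/mol: 0.2 kcal/mol apart, within the allowance; with nothing added the two barriers lie 2.5 kcal/mol apart; this step is itself among the 104 steps counted.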